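Groups at the reacting atoms, as drawn: `O=C(C[CH2:6][N+:8]#[C-:4])C(F)(F)F>>O=C(C[CH2:6][C:4]#[N:8])C(F)(F)F`. On the left, C6 is a methylene carbon with two hydrogens, bonded to N8 of the isocyano group, and C4 is the terminal atom of that group, bonded to N8 alone. As drawn, from left to right, this step is a rearrangement of an isocyanide to a nitrile.

Formal charges in the reactant `[C-:4]#[N+:8][CH2:6]CC(=O)C(F)(F)F`: plus on N8, minus on C4. These are the only formal charges in the molecule. The other neighbour of C6 is an unlabelled methylene carbon, and the next carbon along the chain is a carbonyl carbon, two bonds from C6. That carbonyl carbon carries a trifluoromethyl group, three fluorines on one carbon, as its other substituent. C4 bears no substituent at all, and N8 bears only C6 and C4. The reacting atoms therefore stand at one end of a short chain, with the carbonyl group and the trifluoromethyl group at the other.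

Now the bond changes, two of them. C6-C4 forms. C6-N8 breaks. In the product `[N:8]#[C:4][CH2:6]CC(=O)C(F)(F)F`, C4 is bonded to C6 and to N8, N8 is the terminal atom, and the group on the chain is a cyano group. No formal charges are left in the drawing. The carbon-nitrogen triple bond is drawn on both sides of the arrow; what differs is which of its two atoms holds the chain, nitrogen on the left and carbon on the right. C6 keeps its two hydrogens and its bond to the neighbouring methylene carbon. The carbonyl group and the trifluoromethyl group are drawn the same on both sides, and no hydrogen changes place. One molecule goes in and one comes out, with the same atoms, so reactant and product are isomers.

The path from the saddle point down to both ends links these two structures. How far have C6-C4 and C6-N8 come at the saddle point, and where does this step stand among its class?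

Counted from the minimum at the reactant end of the path, the energies are electronic, at B3LYP-D3(BJ)/def2-SVP in the gas phase; how far a bond has come is measured by the share made of its change in Wiberg bond order from end to end of the path. The barrier comes to 43.9 kcal/mol, the reaction energy to -20.4 kcal/mol. At the saddle point C6-C4 measures 1.79 Å (bond order 0.55) and C6-N8 measures 1.84 Å (bond order 0.46). The 195 steps of its class, computed alike, have a median of 61% for how far the two forming and breaking bonds have come at the saddle point, and eight of ten lie between 53% and 62%; here it is 53% on the mean: this step lies at the lower edge of that span, within a point of its end. Its class beside two others computed alike, in the order of their median reaction energies; each gives that median and the median of how far the bonds have come at the saddle points: a 1,3-dipolar cycloaddition of an azide to an alkyne, 145 steps: -66.6 kcal/mol, 22%; this step's class, 195 steps: -19.3 kcal/mol, 61%; a loss of carbon dioxide from a 1,3,4-oxathiazol-2-one to a nitrile sulfide, 44 steps: +8.6 kcal/mol, 62%. On a next step of this step's class allow for 8 points to either side of the class's median: eight of ten or more of its steps lie within that.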